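Start with what you can read off the drawing. In `CO/[CH:9]=[CH:5]/[CH:1]=[O:8]` a methoxy group sits on C9, and the chain ends in the carbonyl group C1-O8. In `c1ccc(S[CH:3]=[CH2:2])cc1` a phenylthio group sits on C3, and its neighbour C2 is a bare methylene end. What joins what? Here is the step as drawn: `CO/[CH:9]=[CH:5]/[CH:1]=[O:8].c1ccc(S[CH:3]=[CH2:2])cc1>>CO[C@@H:9]1[CH:5]=[CH:1][O:8][C@@H:3](Sc2ccccc2)[CH2:2]1`. As drawn, from left to right, this step is a hetero-Diels-Alder reaction of a heterodiene with an alkene.

You can count the changes from the drawing too. Two bonds form, C9-C2 and O8-C3. The drawn product holds a six-membered ring. C5-C1 rises to a double bond. C1-O8 drops to a single bond, C9-C5 drops to a single bond, and C2-C3 drops to a single bond.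

What might you reason from these structures alone? Here is how a blind forecast ran. From the structures one would expect the carbonyl partner to be electron-poor and the sulfur partner to be electron-rich. The forecaster reasoned that the sulfur lone pair would push density onto C2, and it reasoned that C2 should meet C9 while the sulfur-bearing C3 would bond to O8. C9-C2 should therefore change before O8-C3. The transition state should be early, with O8-C3 still long there. Despite the lopsided push, the path should run in one stage with no intermediate. The forecaster judged the match of the two partners to be weak, and it reasoned from that to a figure for the barrier.

Now let the calculation speak. Unless something else is named, barriers are counted from the complex of the two partners and given in electronic energy, in the gas phase, at B3LYP-D3(BJ)/def2-SVP. The path computed for this step runs through the exo saddle point. By bond order is meant the Wiberg bond order in the IAO basis, by charge the IAO charge.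

Where does the transition state lie? The transition state lies at 44% of the stretch of the path in which the bonds change. How high does the climb go? The climb comes out as a barrier of 28.4 kcal/mol at ωB97M-V/def2-TZVP//B3LYP-D3(BJ)/def2-SVP in the gas phase, in electronic energy, above the complex of the two partners. Beside it stands a barrier of 24.2 kcal/mol at B3LYP-D3(BJ)/def2-SVP in the gas phase, in electronic energy, above the complex of the two partners. The blind forecast of 19.0 kcal/mol for the barrier in electronic energy above the complex of the two partners at B3LYP-D3(BJ)/def2-SVP in the gas phase turned out 5.2 kcal/mol too low. As to its position on the way, the blind forecast that the transition state would be early does not hold: judged by how far the bond changes have come at the transition state, 40% on average (under 40% early, over 60% late), the transition state is central; the per cent of the stretch says where it lies on the way, which is another measure.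

Keep your eye on C9 and O8 now: once 50% of the stretch of the path in which the bonds change lies behind, the electronic energy at B3LYP-D3(BJ)/def2-SVP in the gas phase has come to 23.7 kcal/mol above the complex of the two partners; C9-C2 measures 1.80 Å (bond order 0.68), O8-C3 measures 2.24 Å (0.28). The blind forecast that the path would run in one stage holds: the path runs in one stage. Do C9-C2 and O8-C3 change together or one after the other? The forecast that C9-C2 would change before O8-C3 along the path holds: along the path C9-C2 changes before O8-C3. C9-C2 has made half of its change by 40% of the stretch of the path in which the bonds change, and O8-C3 has made half of its change by 66% of that stretch.

Next, the same two bonds, C9-C2 and O8-C3, once more: once 98% of the stretch of the path in which the bonds change lies behind, the electronic energy at B3LYP-D3(BJ)/def2-SVP in the gas phase has come to 1.2 kcal/mol above the complex of the two partners; C9-C2 measures 1.55 Å (bond order 0.95), O8-C3 measures 1.56 Å (0.84). The point at 98% of that stretch is not the path's end: its energy stands 16.0 kcal/mol above the minimum at the product end of the path. The calculation gives a -14.8 kcal/mol reaction energy at B3LYP-D3(BJ)/def2-SVP in the gas phase, in electronic energy, between the minima at the two ends of the path.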